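Two bonds to watch in `CC(C)(C1CCCC1)[S@@H+:9][SiH2-:8]>>CC(C)(C1CCCC1)[S:9][SiH3:8]`: S9-H9 breaks and Si8-H9 forms. Reading the left side: S9 carries a formal plus charge and holds H9, Si8 and a tertiary carbon. That carbon bears two methyl groups and a five-membered carbon ring. Si8 carries a formal minus charge and two hydrogens of its own. On the right both formal charges are gone, S9 is bonded to the tertiary carbon and to Si8, and Si8 holds three hydrogens, the former H9 being the new one. The carbon skeleton stays as it is.

The step drawn here, read from left to right, is a shift of a hydrogen from sulfur to silicon in the Lewis adduct of a silylene with a single thiol molecule, the second half of the insertion into the S-H bond, computed in the gas phase.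

The saddle point and the minima on both sides were optimised at B3LYP-D3(BJ)/def2-SVP, and each other level here is a single point on those geometries. Two things are open. How high is the barrier for taking H9 across from S9 to Si8? And what does each single-point level do to that barrier?

Energies are given in electronic energy at B3LYP-D3(BJ)/def2-SVP in the gas phase and a barrier is counted from the reactant at its lowest located minimum, unless something else is named.

Shifts come before the barriers. The first single-point level keeps the basis set of the geometry's own level. With B3LYP-D3(BJ)/def2-SVP as the reference, ωB97X-D/def2-SVP//B3LYP-D3(BJ)/def2-SVP gives a barrier, counted from the reactant at its lowest located minimum, that is 1.2 kcal/mol higher, in electronic energy in the gas phase. The second single-point level has the functional of the first and another basis set. With B3LYP-D3(BJ)/def2-SVP as the reference, ωB97X-D/6-311+G(d,p)//B3LYP-D3(BJ)/def2-SVP gives a barrier, counted from the reactant at its lowest located minimum, that is 1.2 kcal/mol higher, in electronic energy in the gas phase.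

Now the barriers, in that same order of levels, starting from the geometry's own level. Moving H9 from S9 to Si8 means crossing a barrier of 18.8 kcal/mol in electronic energy above the reactant at its lowest located minimum at B3LYP-D3(BJ)/def2-SVP in the gas phase. The first single-point level has a barrier of 20.0 kcal/mol in electronic energy above the reactant at its lowest located minimum at ωB97X-D/def2-SVP//B3LYP-D3(BJ)/def2-SVP in the gas phase. For the second, the calculation finds a barrier of 20.0 kcal/mol in electronic energy above the reactant at its lowest located minimum at ωB97X-D/6-311+G(d,p)//B3LYP-D3(BJ)/def2-SVP in the gas phase.

What about the two ends of the step, the adduct with its formal charges against the neutral product? Same order of levels again. The step as drawn comes with a -41.3 kcal/mol reaction energy in electronic energy between the reactant and the product, each at its lowest located minimum at B3LYP-D3(BJ)/def2-SVP in the gas phase. The first single-point level has a -43.7 kcal/mol reaction energy in electronic energy between the reactant and the product, each at its lowest located minimum at ωB97X-D/def2-SVP//B3LYP-D3(BJ)/def2-SVP in the gas phase. The second has a -43.4 kcal/mol reaction energy in electronic energy between the reactant and the product, each at its lowest located minimum at ωB97X-D/6-311+G(d,p)//B3LYP-D3(BJ)/def2-SVP in the gas phase.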